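`C[c:6]1[cH:7][cH:8]c(=O)o[cH:3]1.COB(OC)[C:9]#[CH:4]>>COB(OC)[C:9]1=[CH:4][C@H:3]2OC(=O)[C@@H:8]1[CH:7]=[C:6]2C`

`C[c:6]1[cH:7][cH:8]c(=O)o[cH:3]1.CC(C)(C)[C:9]#[CH:4]>>CC(C)(C)[C:9]1=[CH:4][C@H:3]2OC(=O)[C@@H:8]1[CH:7]=[C:6]2C`

The two reactions drawn here belong to one class: read from left to right, each is a Diels-Alder reaction of a 2-pyrone with an alkyne.

The two structures differ at a single position: the group on C9 of the alkyne is a dimethoxyboryl group, a boron carrying two methoxy groups, in the dimethoxyboryl member and a tert-butyl group in the tert-butyl member. The pyrone is the same molecule in each member: a ring of carbons closed by a ring oxygen, with a carbonyl group on a carbon next to that oxygen. In its labels, C3 is bonded to the ring oxygen and to C6, C6 bears a methyl group and is bonded to C7, and C8 is bonded to C7 and to the carbonyl carbon. The alkyne is terminal: C4 carries a hydrogen and C9 carries the group that varies. In each member two bonds form, C8-C9 and C3-C4, and no bond breaks as drawn. C6-C3 and C8-C7 drop to single bonds, C7-C6 rises to a double bond, and the C9-C4 triple bond becomes a double bond. The group that varies thus sits directly on an atom that gains a bond. Each product is a bicyclic lactone, in which C3 and C8 are bridgeheads joined by three bridges: the ring oxygen with the carbonyl carbon, C6 with C7, and C4 with C9.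

No structure is optimised anew for the other kind of energy: geometries and harmonic frequencies are those of B3LYP-D3(BJ)/def2-SVP; the barriers are given at B3LYP-D3(BJ)/def2-SVP, in the gas phase, all of them; either member's barrier starts from the separated molecules; gaps of 1.0 kcal/mol or less are left uncalled; a free energy here means 298.15 K and an ideal gas at 1 atm for every molecule; at the saddle point the two molecules move as one: of two molecules' translation and rotation only one molecule's is left, and the free energy counts that loss where the electronic energy does not.

In electronic energy the calculation gives 13.5 kcal/mol for the dimethoxyboryl member and 18.5 kcal/mol for the tert-butyl member; the gap is 5.0 kcal/mol, and the lower barrier is the dimethoxyboryl member's.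

In free energy the barrier is 27.1 kcal/mol for the dimethoxyboryl member and 31.4 kcal/mol for the tert-butyl member, a gap of 4.3 kcal/mol with the dimethoxyboryl member as the lower.

The change from electronic energy to free energy moves the dimethoxyboryl member's barrier by +13.6 kcal/mol and the tert-butyl member's by +12.9 kcal/mol: the gap (the tert-butyl member's barrier less the dimethoxyboryl member's) goes from +5.0 kcal/mol to +4.3 kcal/mol and so moves by 0.7 kcal/mol.

For the 533 pairs counted in this class, which 315 reactions make up, a barrier's move has a median size of 13.3 kcal/mol, a gap's move one of 0.6 kcal/mol, and eight of ten gaps move by no more than 1.9 kcal/mol; where the gap is called in electronic energy, in 344 pairs, the order holds in free energy in 265, turns in 4 and is too close to call in 75; this pair is among those counted.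

Where a further pair of the class comes in, the gap in electronic energy stands for the gap in free energy, give or take 1.9 kcal/mol in eight cases of ten; a single barrier is another matter: its median move, 13.3 kcal/mol, is at least twice the gap's, 0.6 kcal/mol; how true the harmonic treatment is lies outside these numbers.

This pair's own move of the gap, 0.7 kcal/mol, lies within the 1.9 kcal/mol that covers eight cases of ten; the dimethoxyboryl member has the lower barrier in electronic energy and in free energy alike: the order holds.

How often such an estimate holds was counted on some computed cases of the class; for further cases it may hold less often.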